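`CC(C)(C)/[CH:6]=[CH:2]/[CH2:8][N+:5](C)(C)[O-:3]>>CC(C)(C)[C@H:6]([CH:2]=[CH2:8])[O:3][N:5](C)C`

`C[N+:5](C)([O-:3])[CH2:8]/[CH:2]=[CH:6]/c1cccc(F)c1>>C[N:5](C)[O:3][C@@H:6](c1cccc(F)c1)[CH:2]=[CH2:8]`

One class holds both reactions shown: taken from left to right as drawn, either one is a [2,3]-Meisenheimer rearrangement of an allylic amine oxide.

The single change between the two structures is the group on C6: a tert-butyl group in the tert-butyl member, a 3-fluorophenyl group in the 3-fluorophenyl member. On the left-hand side of each reaction stands an amine oxide, with a formal positive charge on N5, a formal negative charge on O3, and N5 bonded to C8, the methylene end of an allylic chain whose double bond joins C2 and C6. On the right-hand side stands an uncharged molecule in which O3 bridges N5 and C6, while C2 and C8 make up a vinyl group on C6. For both members the drawing reads alike: the C6-O3 bond is new and the C8-N5 bond is gone, C2-C8 rises to a double bond, and C6-C2 drops to a single bond. On each side the varied group stands directly on an atom whose bonds change: C6 is an alkene carbon on the left-hand side and the carbon bearing O3 on the right-hand side. The fluorine of the 3-fluorophenyl member lies further off, at the meta position of its ring.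

The same structures, those optimised at B3LYP-D3(BJ)/def2-SVP, are used at both levels; for both members the reaction energy is taken between the reactant and the product, each at its lowest located minimum, right-hand side less left-hand side; only the level changes; the reaction energies stay electronic and in the gas phase; lower means further towards the negative; at 1.0 kcal/mol or less apart, two reaction energies are too close to call.

At B3LYP/def2-SVP the tert-butyl member shows a reaction energy of -16.0 kcal/mol, the 3-fluorophenyl member one of -13.8 kcal/mol; the difference comes to 2.2 kcal/mol, and the lower value belongs to the tert-butyl member.

At B3LYP-D3(BJ)/def2-SVP, -16.0 kcal/mol is computed as the reaction energy of the tert-butyl member, -12.6 kcal/mol as that of the 3-fluorophenyl member: the tert-butyl member is lower in reaction energy by 3.4 kcal/mol.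

The difference, the 3-fluorophenyl member's reaction energy less the tert-butyl member's, is itself a reaction energy: that of a formal exchange, the 3-fluorophenyl member's reaction run forwards and the tert-butyl member's run backwards.

Putting B3LYP-D3(BJ)/def2-SVP in place of B3LYP/def2-SVP shifts the tert-butyl member's reaction energy by 0.0 kcal/mol and the 3-fluorophenyl member's by +1.2 kcal/mol; with its sign, the difference is +2.2 kcal/mol before and +3.4 kcal/mol after the change, 1.2 kcal/mol apart.

Within the class (40 counted pairs from 31 reactions), a pair's difference changes by a median of 0.6 kcal/mol, against 1.2 kcal/mol for a reaction energy alone, both as sizes; in eight pairs out of ten the change is 1.2 kcal/mol or less; for the 22 pairs that can be ranked at B3LYP/def2-SVP, the ranking at B3LYP-D3(BJ)/def2-SVP is the same in 18, reversed in none and too close to call in 4; this pair was itself counted.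

If a further pair from the class is to be judged, the difference at B3LYP/def2-SVP is kept as the estimate at B3LYP-D3(BJ)/def2-SVP, with 1.2 kcal/mol either way covering eight cases out of ten; in 18 of the 22 ranked pairs the lower member stays the same; for a single reaction energy the median shift is 1.2 kcal/mol, two times the difference's 0.6 kcal/mol or more; whether either level is right in itself, these counts do not say.

The rule, applied to this pair, misses by 1.2 kcal/mol, within the 1.2 kcal/mol allowed; the ranking is the same both times: the tert-butyl member lies lower at B3LYP/def2-SVP and at B3LYP-D3(BJ)/def2-SVP.

How often such an estimate holds was counted on some computed cases of the class; for further cases it may hold less often.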